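The ring in which the bonds change in `C/[C:5](CC#N)=[S+:2]\[O-:8].C[C:4]#[C:6]Br>>C[C@@:5]1(CC#N)[S:2][O:8][C:4](C)=[C:6]1Br` holds five atoms at the saddle point: C5, S2, O8, C4 and C6, read around it in that sequence. Three of these atoms come from `C/[C:5](CC#N)=[S+:2]\[O-:8]`, where C5 is joined by a double bond to S2, and S2 by a single bond to O8. S2 carries a formal positive charge and O8 a formal negative one. C5 also bears a methyl group and a cyanomethyl group. The other two atoms come from `C[C:4]#[C:6]Br`, whose triple bond joins C4, which bears a methyl group, to C6, which bears bromine. The two ends of this triple bond differ, so the partners can meet in two orientations. The reaction as drawn takes one of them: C6, the carbon with the bromine, goes to C5, and C4, the carbon with the methyl group, goes to O8.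

Two bonds form in the same step, C5-C6 and O8-C4, and no bond breaks. C5-S2 drops to a single bond, and C6-C4 drops to a double bond. S2-O8 is drawn as a single bond on both sides of the reaction. The product `C[C:4]1=[C:6](Br)[C@:5](C)(CC#N)[S:2][O:8]1` bears no formal charges, and its five-membered ring holds S2 and O8 side by side. C5 now carries four different groups: the methyl group, the cyanomethyl group, S2 and C6. The product is drawn with one configuration at that carbon. The ring double bond has the methyl group on C4 and the bromine on C6. The cyano group, the bromine and both methyl groups keep the bonds they have in the reactants. What remains is the height of the barrier on the way to this ring.

No structure was relaxed in a solvent: each number there rests on single points at the gas-phase geometries and is set against the gas phase; energies are electronic, at B3LYP-D3(BJ)/def2-SVP, the barrier counted from the complex of the two partners; 0.5 kcal/mol or less counts as about the same. The calculation finds a barrier of 20.5 kcal/mol in the gas phase. Acetonitrile raises the barrier by 1.7 kcal/mol in the conductor-like model and raises it by 1.1 kcal/mol in SMD. Toluene raises the barrier by 0.9 kcal/mol in the conductor-like model and raises it by 0.4 kcal/mol in SMD: the second counts as about the same as in the gas phase. In the conductor-like model the barrier comes out 0.8 kcal/mol higher in acetonitrile than in toluene. Charges are IAO charges. The labelled atoms are C5, S2, O8, C4 and C6, the atoms of the ring as drawn, and at them C5-C6 and O8-C4 form, C5-S2 drops to a single bond and C6-C4 drops to a double bond. The labelled atoms bear 0.29 e less charge, whatever its sign, at the transition state than at the reactant end of the path. Take 100 steps computed alike whose labelled atoms bear over 0.10 e less charge, signs aside, at the transition state: acetonitrile in the conductor-like model lowers the barrier in 30 of them, leaves it about the same in 35 and raises it in 35; this step is among the 35 with the higher barrier; in SMD acetonitrile raises this step's barrier. The def2-SVP basis is too small for the bonds of oxidised sulfur. This step's gas-phase barrier is better taken from ωB97M-V/def2-TZVP, which on the same geometries gives 27.8 kcal/mol.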